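`C/[N:2]=[N+:6](\C)[N-:1]C(=O)C(F)(F)F.C[CH:9]=[CH2:3]>>C[N:2]1[N:6](C)[N:1](C(=O)C(F)(F)F)[CH2:3][C@@H:9]1C`

`C/[N:2]=[N+:6](\C)[N-:1]C(=O)C(F)(F)F.C=CC[CH:9]=[CH2:3]>>C=CC[C@H:9]1[N:2](C)[N:6](C)[N:1](C(=O)C(F)(F)F)[CH2:3]1`

The pair shown is made of two reactions of a single class: each time, from left to right as drawn, a 1,3-dipolar cycloaddition of an azimine to an alkene.

Same in both: the left-hand side holds the azimine, a chain of three nitrogens. N2 carries a methyl group and has a double bond to N6. N6 carries a methyl group and a formal positive charge. N1 carries a trifluoroacetyl group and a formal negative charge. The second molecule on the left is the alkene, with its double bond between C9 and C3. C3 is the methylene end and C9 is the end with the group.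

The right-hand side of each reaction is one molecule with a ring of five atoms, running N2, N6, N1, C3, C9 and back to N2. The formal charges are gone there. Two bonds form: N2-C9 and N1-C3. N2-N6 drops to a single bond, and C9-C3 drops to a single bond.

The one change is the group on C9: methyl in the methyl member, allyl in the allyl member. It sits directly on an atom whose bonds change, on both sides: on an alkene carbon at left, on a ring carbon bonded to N2 at right. In the allyl member, the methylene of that group is bonded to C9, and its terminal double bond, which holds none of the labelled atoms, is drawn on both sides.

Reaction energies are ranked with their signs, the more negative being the lower, and not ranked at 1.0 kcal/mol or less apart; for both members the reaction energy is taken between the separate, relaxed molecules of the two sides, right-hand side less left-hand side; what is compared throughout is the reaction energy at B3LYP-D3(BJ)/def2-SVP in the gas phase; structures are not part of the comparison: reactants and products are those of B3LYP-D3(BJ)/def2-SVP, and so are the harmonic frequencies; each free energy is that of ideal gases at 1 atm and 298.15 K; a product that is one molecule has less free motion than the two reactants had, and only the free energy counts that loss of entropy.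

In electronic energy, -44.8 kcal/mol is computed as the reaction energy of the methyl member, -45.6 kcal/mol as that of the allyl member, 0.8 kcal/mol from each other: no lower member is named.

In free energy the reaction energy of the methyl member is -25.5 kcal/mol and that of the allyl member -27.2 kcal/mol, so that the allyl member lies 1.7 kcal/mol lower.

The difference, the allyl member's reaction energy less the methyl member's, is what a formal exchange would cost or give: the allyl member's reaction forwards together with the methyl member's backwards.

From electronic energy to free energy, +19.3 kcal/mol is the shift of the methyl member's reaction energy and +18.4 kcal/mol that of the allyl member's; the difference was -0.8 kcal/mol and becomes -1.7 kcal/mol: a change of 0.9 kcal/mol.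

For this class the count runs over 289 pairs, which draw on 214 reactions: signs aside, the median is 19.2 kcal/mol for a reaction energy's shift and 0.6 kcal/mol for a difference's change, and 1.0 kcal/mol bounds the change in eight pairs out of ten; a lower member can be named in electronic energy in 224 pairs: in free energy the same member is lower in 208, the other in none, and the call is too close in 16; the pairs counted for the class include this pair.

Looking ahead to the next pair of this class, take the difference in free energy to be its value in electronic energy: within 1.0 kcal/mol of that value eight times out of ten; the ranking is kept in 208 of 224 ranked pairs; one reaction energy alone shifts by 19.2 kcal/mol in the median, at least double the 0.6 kcal/mol of a difference; what is measured is the change of the kind of energy, not the error of the harmonic treatment.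

In this pair the difference changes by 0.9 kcal/mol, within the rule's 1.0 kcal/mol; in electronic energy no lower member can be named, while in free energy the allyl member lies lower.

How often such an estimate holds was counted on some computed cases of the class; for further cases it may hold less often.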